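In `CC[C:6]#[N+:4][O-:1]`, an ethyl group sits on C6, which is bonded to N4, and N4 carries the terminal O1. In `CS/[CH:7]=[CH:2]/C`, a methylthio group sits on C7 and a methyl group on C2. The step as drawn is `CC[C:6]#[N+:4][O-:1].CS/[CH:7]=[CH:2]/C>>CC[C:6]1=[N:4][O:1][C@H:7](SC)[C@H:2]1C`. As drawn, from left to right, this step is a 1,3-dipolar cycloaddition of a nitrile oxide to an alkene. Two bonds form, C6-C2 and O1-C7, while C2-C7 drops to a single bond and C6-N4 drops from a triple to a double bond. The product `CCC1=NO[C@H](SC)[C@H]1C` holds a five-membered ring.

The forecaster judged that the two substituents on the alkene would raise the barrier moderately over a monosubstituted case. The forecaster expected the step to be exothermic. It reasoned that two strong sigma bonds would replace two pi bonds. It reasoned too that the new ring would be nearly free of ring tension, and that the conjugation lost at the sulfur would be small.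

The setting, unless another is named: electronic energy, ωB97M-V/def2-TZVP//B3LYP-D3(BJ)/def2-SVP, the gas phase, with a barrier measured from the separated molecules. The calculation gives a barrier of 12.8 kcal/mol at ωB97M-V/def2-TZVP//B3LYP-D3(BJ)/def2-SVP in the gas phase, in electronic energy, above the separated molecules. For this quantity, the blind forecast of 13.5 kcal/mol for the barrier in electronic energy above the separated molecules at ωB97M-V/def2-TZVP//B3LYP-D3(BJ)/def2-SVP in the gas phase was 0.7 kcal/mol too high, which counts as a hit.

The same saddle point can be quoted in other kinds of energy. With zero-point energy included, the count comes to a barrier of 13.8 kcal/mol at ωB97M-V/def2-TZVP//B3LYP-D3(BJ)/def2-SVP in the gas phase, in electronic energy with zero-point energy, above the separated molecules. Enthalpy gives a barrier of 13.2 kcal/mol at ωB97M-V/def2-TZVP//B3LYP-D3(BJ)/def2-SVP in the gas phase, in enthalpy, above the separated molecules. The next kind, free energy, gives a barrier of 26.6 kcal/mol at ωB97M-V/def2-TZVP//B3LYP-D3(BJ)/def2-SVP in the gas phase, in free energy (harmonic, 1 atm), above the separated molecules. The treatment of low modes after Grimme places each vibration's entropy between that of a harmonic oscillator and that of a free rotor, closer to the rotor the softer the vibration, while zero-point energy and enthalpy stay harmonic. This treatment brings a barrier of 27.1 kcal/mol at ωB97M-V/def2-TZVP//B3LYP-D3(BJ)/def2-SVP in the gas phase, in free energy (low modes after Grimme, 1 atm), above the separated molecules. A change of standard state brings a barrier of 24.7 kcal/mol at ωB97M-V/def2-TZVP//B3LYP-D3(BJ)/def2-SVP in the gas phase, in free energy (harmonic, 1 M), above the separated molecules, and for the low-mode treatment a barrier of 25.2 kcal/mol at ωB97M-V/def2-TZVP//B3LYP-D3(BJ)/def2-SVP in the gas phase, in free energy (low modes after Grimme, 1 M), above the separated molecules.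

The count can also start from the complex that the two molecules form. From that zero, the calculation has a barrier of 19.3 kcal/mol at ωB97M-V/def2-TZVP//B3LYP-D3(BJ)/def2-SVP in the gas phase, in electronic energy, above the complex of the two partners. The free energy from the same zero comes out as a barrier of 21.9 kcal/mol at ωB97M-V/def2-TZVP//B3LYP-D3(BJ)/def2-SVP in the gas phase, in free energy (harmonic, 1 atm), above the complex of the two partners. With the low modes treated after Grimme, the figure is a barrier of 20.8 kcal/mol at ωB97M-V/def2-TZVP//B3LYP-D3(BJ)/def2-SVP in the gas phase, in free energy (low modes after Grimme, 1 atm), above the complex of the two partners. Counted from the complex of the two partners the barrier in electronic energy at B3LYP-D3(BJ)/def2-SVP in the gas phase is 9.5 kcal/mol higher than counted from the separated molecules. Keep basis-set superposition in mind: with a double-zeta basis, partners that sit close use each other's basis functions, so the complex and the saddle point both come out a few kcal/mol too low relative to the separated molecules.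

The path then leads to the ring. The step shows a -43.5 kcal/mol reaction energy at ωB97M-V/def2-TZVP//B3LYP-D3(BJ)/def2-SVP in the gas phase, in electronic energy, between the minima at the two ends of the path. It also shows a -33.9 kcal/mol reaction energy at B3LYP-D3(BJ)/def2-SVP in the gas phase, in electronic energy, between the minima at the two ends of the path. It further shows a -49.9 kcal/mol reaction energy at ωB97M-V/def2-TZVP//B3LYP-D3(BJ)/def2-SVP in the gas phase, in electronic energy, between the separate, relaxed molecules of the two sides. The blind forecast of -46.0 kcal/mol for the reaction energy in electronic energy between the separate, relaxed molecules of the two sides at ωB97M-V/def2-TZVP//B3LYP-D3(BJ)/def2-SVP in the gas phase was 3.9 kcal/mol too high.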